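`CO[Si](OC)(OC)[C@H:3]([CH:1]=[CH2:6])[O:9][C:7]#[N:5]`

The ring of reacting atoms at the saddle point has six members, and going round it they are C3, C1, C6, N5, C7 and O9. The reaction as drawn is `CO[Si](OC)(OC)[C@H:3]([CH:1]=[CH2:6])[O:9][C:7]#[N:5]>>CO[Si](OC)(OC)/[CH:3]=[CH:1]/[CH2:6][N:5]=[C:7]=[O:9]`. As drawn, from left to right, this step is a [3,3]-sigmatropic rearrangement of an allylic cyanate or thiocyanate to an isocyanate or isothiocyanate.

The reactant, `[CH2:6]=[CH:1][C@H:3]([O:9][C:7]#[N:5])[Si](OC)(OC)OC`, is built around C3, a stereocentre as drawn. Four different partners sit on C3: one hydrogen, a silicon atom, O9 and the vinyl group made of C1 and C6. The silicon carries three methoxy groups, and neither it nor they belong to the ring of reacting atoms. C1 bears one hydrogen and is double-bonded to C6, the methylene end of the vinyl group. O9 is bonded to two carbons, C3 on one side and C7 on the other. C7 is the carbon of a cyano group, triple-bonded to N5, and N5 has no other partner. Read along the bonds, the six atoms make an open chain with N5 at one end and C6 at the other.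

Those two end atoms are the ones that become bonded: N5-C6 forms. O9-C3 breaks. On the carbon side of the chain, C1-C6 drops to a single bond and C3-C1 rises to a double bond. On the other side, C7-O9 rises to a double bond, while N5-C7 goes from a triple to a double bond.

The product, `CO[Si](/[CH:3]=[CH:1]/[CH2:6][N:5]=[C:7]=[O:9])(OC)OC`, is an isocyanate whose nitrogen N5 now stands on C6. Its new double bond joins C3 and C1, with the silicon group on C3 and C6 on C1 drawn trans across it, and C3 has stopped being a stereocentre.

Both barriers count from the reactant at its lowest located minimum, at B3LYP-D3(BJ)/def2-SVP in the gas phase, with geometries and harmonic frequencies of that level; in this class one molecule passes through the saddle point. Added here is the change in zero-point energy, the energy that a molecule's vibrations keep even at absolute zero. 11.9 kcal/mol in electronic energy, 11.1 kcal/mol with zero-point energy: a correction of -0.8 kcal/mol. 168 reactions counted for the class: a median correction of -0.9 kcal/mol, four in five between -1.4 kcal/mol and -0.6 kcal/mol. What to try on a further reaction of the class: take off 0.9 kcal/mol, allow a margin of 0.5 kcal/mol; at least four cases in five stayed inside that. Here: 11.0 kcal/mol with the median correction, 11.1 kcal/mol by the calculation: 0.1 kcal/mol apart, inside the margin.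

How often such an estimate holds was counted on some computed cases of the class; for further cases it may hold less often.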